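Notes on this one, for later. The forecaster had the drawn structures, the bonds that change, the level, the medium and the question, and it had no number of the calculation. So start where it started, with the step as drawn: `C/[C:2](C1CCCC1)=[S+:6]\[O-:9].CC(=O)[C:4]#[CH:7]>>CC(=O)[C:4]1=[CH:7][C@@:2](C)(C2CCCC2)[S:6][O:9]1`.

As drawn, from left to right, this step is a 1,3-dipolar cycloaddition of a sulfine (a thiocarbonyl oxide) to an alkyne.

Partner A is `C/[C:2](=[S+:6]\[O-:9])C1CCCC1`, which bears C2, S6 and O9, and partner B is `[CH:7]#[C:4]C(C)=O`, which bears C4 and C7.

Before any number, the drawn structures already say what has to happen. C2 carries a methyl group and a cyclopentyl group and is double-bonded to S6. S6 holds the formal positive charge, and O9 on S6 holds the formal negative one. In partner B, C4 carries the acetyl group, and C7 is the terminal alkyne carbon with its hydrogen. The product is a five-membered ring, running C2, S6, O9, C4, C7. Three atoms of partner A and two of partner B end up in that ring. C2-C7 forms, O9-C4 forms, C2-S6 drops to a single bond, and the triple bond C7-C4 ends as the double bond of the ring.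

Now the forecast. The forecaster pictured C2, S6 and O9 as the three-atom dipole and the triple bond as the two-atom partner. It reasoned that C2 would act as the electron-rich end of the dipole. It expected the acetyl group on C4 to pull electron density through the triple bond and to make C7 the electrophilic position. C2-C7 should then be the bond that leads at the saddle point. The forecaster argued that O9 would be the less nucleophilic end, and that O9-C4 should lag and stay long. Each of the two distances got its own guess on those grounds of polarity alone.

For the height, the forecaster thought the two substituents on C2 would hinder the approach of the alkyne. It also expected a large entropy cost for bringing two molecules together, one that the free energy would count in full. Against that, it expected the activated alkyne and the reactive dipole to keep the climb in check. The forecaster judged these effects against each other and settled on one free-energy figure for the barrier. The forecaster reasoned that the saddle point should sit early on the path because the ring closure should be strongly exergonic and one bond should still be long.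

That leaves three things to check: the two distances, the place of the saddle point and the height of the barrier.

Take C2-C7. The calculation has C2-C7 measuring 1.51 Å at the product end of the path and C2-C7 measuring 2.08 Å at the transition state. The forecast of 2.15 Å for C2-C7 came out 0.07 Å too long, which counts as a hit.

Next, O9-C4. The optimised structures have O9-C4 measuring 1.36 Å at the product end of the path and O9-C4 measuring 2.38 Å at the transition state. The forecast of 2.55 Å for O9-C4 came out 0.17 Å too long.

Lengths alone leave open how far the bonding has come. By bond order is meant the Wiberg bond order in the IAO basis, by charge the IAO charge, at B3LYP-D3(BJ)/def2-SVP. The new bonds stand at a C2-C7 bond order of 0.41 at the transition state and an O9-C4 bond order of 0.20. C2-C7 has covered 40% of the way to its product bond order, and O9-C4 has covered 19% of the way to its product bond order. The two forming bonds have made 30% of their change in bond order on average. The other three changing bonds show a C2-S6 bond order of 1.24, a C7-C4 bond order of 2.44 and an S6-O9 bond order of 1.18. As to where the saddle point sits, the blind forecast that the transition state would be early holds: the saddle point is early.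

Now the course of the path. The path runs in one stage, and along the path C2-C7 changes before O9-C4. Across the frontier orbitals, the gap from the HOMO of partner A to the LUMO of partner B at B3LYP-D3(BJ)/def2-SVP, 4.5 eV, is smaller than the gap from the HOMO of partner B to the LUMO of partner A at B3LYP-D3(BJ)/def2-SVP, 5.7 eV. Partner A has given up 0.04 e of charge at the transition state, and partner B has taken up 0.04 e of charge at the transition state.

Now the energies. Unless something else is named, an energy here is a free energy (low modes after Grimme, 1 M) at ωB97M-V/def2-TZVP on geometries from B3LYP-D3(BJ)/def2-SVP in the gas phase, and a barrier is counted from the separated molecules. For the step as a whole, the calculation has a reaction energy in free energy (low modes after Grimme, 1 M) between the separate, relaxed molecules of the two sides at ωB97M-V/def2-TZVP//B3LYP-D3(BJ)/def2-SVP in the gas phase that comes to -38.4 kcal/mol.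

Then the cost of deforming the partners: the electronic distortion energy of partner B at B3LYP-D3(BJ)/def2-SVP in the gas phase, 8.4 kcal/mol, is smaller than that of partner A, 15.7 kcal/mol. Set against that stands an electronic interaction energy of -16.6 kcal/mol between the two distorted partners at the transition state at B3LYP-D3(BJ)/def2-SVP in the gas phase. Next comes a 7.6 kcal/mol barrier in electronic energy above the separated molecules at B3LYP-D3(BJ)/def2-SVP in the gas phase. The closing number of the step is a 31.6 kcal/mol barrier in free energy (low modes after Grimme, 1 M) above the separated molecules at ωB97M-V/def2-TZVP//B3LYP-D3(BJ)/def2-SVP in the gas phase. The blind forecast of 27.0 kcal/mol for the barrier in free energy (low modes after Grimme, 1 M) above the separated molecules at ωB97M-V/def2-TZVP//B3LYP-D3(BJ)/def2-SVP in the gas phase came out 4.6 kcal/mol too low.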